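`CC(=O)O[C@:1]1(C)[CH2:8][CH:2]=[N:4]1>>CC(=O)O/[C:1](C)=[N:4]/[CH:2]=[CH2:8]`

`C[C@@:1]1(c2ccoc2)[CH2:8][CH:2]=[N:4]1>>C/[C:1](c1ccoc1)=[N:4]\[CH:2]=[CH2:8]`

Taken from left to right as drawn, each of the two reactions is a four-electron ring opening of a 1-azetine.

The single change between the two structures is the group on C1: the acetoxy member carries an acetoxy group there, attached through its ester oxygen, and the 3-furyl member carries a 3-furyl group, attached through a carbon of the furan ring. The left-hand side of each reaction is a four-membered ring of three carbons and one nitrogen. On the right-hand side that ring is gone, and an open chain stands in its place, running from C8 through C2 and N4 to C1. C8-C1 breaks. N4-C1 rises to a double bond, C8-C2 rises to a double bond, and C2-N4 drops to a single bond. C8 thereby becomes the terminal methylene carbon of the chain. The changed group is bonded directly to C1 on both sides, and C1 is an atom whose bonds change. On the left C1 is a saturated ring atom, joined to C8 and N4 by single bonds. On the right C1 is the far end of the chain, and the changed group stands on the carbon of the new double bond to N4.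

Two reaction energies within 1.0 kcal/mol of each other are too close to call; otherwise the more negative one is named as the lower; the reaction energies compared come from the single level B3LYP-D3(BJ)/def2-SVP, for the gas phase; neither kind of energy has structures of its own: structures and harmonic frequencies are those of B3LYP-D3(BJ)/def2-SVP; one definition serves both members: right-hand side less left-hand side, taken between the reactant and the product, each at its lowest located minimum; free energy is meant at 298.15 K, with each molecule as an ideal gas at 1 atm.

The acetoxy member's reaction energy in electronic energy amounts to -10.4 kcal/mol, the 3-furyl member's to -13.6 kcal/mol; the difference comes to 3.2 kcal/mol, and the lower value belongs to the 3-furyl member.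

Taken in free energy, the reaction energy is -13.3 kcal/mol in the acetoxy member's case and -15.5 kcal/mol in the 3-furyl member's, so that the 3-furyl member lies 2.2 kcal/mol lower.

Subtracting the acetoxy member's reaction energy from the 3-furyl member's gives the energy of a formal exchange: the 3-furyl member's reaction forwards, the acetoxy member's backwards.

As the kind of energy changes, the acetoxy member's reaction energy shifts by -2.9 kcal/mol, the 3-furyl member's by -1.9 kcal/mol: the difference goes from -3.2 kcal/mol to -2.2 kcal/mol, a change of 1.0 kcal/mol.

From 264 reactions of this class 313 pairs were formed and counted: by size, reaction energies shift by 1.5 kcal/mol in the median and differences change by 0.4 kcal/mol; eight in ten differences change by no more than 1.0 kcal/mol; a lower member is named in electronic energy in 232 pairs; in free energy that member stays lower in 198, gives way in none, and the call is too close in 34; this pair is one of the pairs counted for the class.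

If a further pair from the class is to be judged, the difference in free energy can be put equal to the one in electronic energy, a rule that is off by 1.0 kcal/mol or less eight times out of ten; the ranking is kept in 198 of 232 ranked pairs; single reaction energies are shifted at least twice as much, 1.5 kcal/mol against 0.4 kcal/mol in the median; agreement between the two settings is counted; the accuracy of the harmonic treatment is a separate matter.

The rule, applied to this pair, misses by 1.0 kcal/mol, within the 1.0 kcal/mol allowed; and the 3-furyl member keeps the lower reaction energy from electronic energy to free energy.

How often such an estimate holds was counted on some computed cases of the class; for further cases it may hold less often.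

The electronic reaction energies are better taken from ωB97M-V/def2-TZVP, which on the same geometries gives -4.7 kcal/mol for the acetoxy member and -6.6 kcal/mol for the 3-furyl member. In free energy, by the same corrections as above, they become -7.6 kcal/mol for the acetoxy member and -8.5 kcal/mol for the 3-furyl member, so there the two reaction energies are too close to rank.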